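`C[Si:1](C)(C)[C:7](CC#N)=[O:2]`

How high is the barrier of this step, when one and the same saddle point can be quoted as several different numbers?

Look at the drawing before any energy. Si1 carries three methyl groups and is bonded to C7. C7 is the carbonyl carbon: it holds O2 by a double bond, and on its other side sits a methylene group bearing the cyano group. The reaction as drawn is `C[Si:1](C)(C)[C:7](CC#N)=[O:2]>>C[Si:1](C)(C)[O:2][C:7]CC#N`. Si1-O2 forms, Si1-C7 breaks and C7-O2 drops to a single bond. On the right, C7 is a carbene centre, bonded to O2 and the methylene group alone.

The step drawn here, read from left to right, is a 1,2-shift of silicon from carbon to oxygen in an acylsilane.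

The forecaster reasoned that the new silicon-oxygen bond would pay back much of the cost. Turning a closed-shell ketone into a carbene was expected to be expensive, so the step should be clearly uphill. The forecaster thought that a lone pair on the oxygen would ease the carbene and keep the cost moderate. It judged that the cyano-bearing group would have a small effect. The forecaster argued that the barrier must exceed the reaction energy. It reasoned that silicon would tolerate the bridged triangular arrangement, so the extra climb above the product should stay moderate.

Barriers are counted from the reactant at its lowest located minimum; unless something else is named they are given in electronic energy, in the gas phase, at ωB97M-V/def2-TZVP//B3LYP-D3(BJ)/def2-SVP. The calculation finds for this step a barrier in electronic energy above the reactant at its lowest located minimum at ωB97M-V/def2-TZVP//B3LYP-D3(BJ)/def2-SVP in the gas phase that comes to 33.0 kcal/mol. Concerning the height of the climb, the blind forecast of 33.0 kcal/mol for the barrier in electronic energy above the reactant at its lowest located minimum at ωB97M-V/def2-TZVP//B3LYP-D3(BJ)/def2-SVP in the gas phase was exactly right, which counts as a hit.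

Now take the kinds of energy in turn. Zero-point energy comes first, with a barrier in electronic energy with zero-point energy above the reactant at its lowest located minimum at ωB97M-V/def2-TZVP//B3LYP-D3(BJ)/def2-SVP in the gas phase that comes to 31.8 kcal/mol. Going from electronic energy to electronic energy with zero-point energy at B3LYP-D3(BJ)/def2-SVP in the gas phase lowers the barrier, counted from the reactant at its lowest located minimum, by 1.2 kcal/mol. Enthalpy comes next, and here the step has a barrier in enthalpy above the reactant at its lowest located minimum at ωB97M-V/def2-TZVP//B3LYP-D3(BJ)/def2-SVP in the gas phase that comes to 31.5 kcal/mol. The harmonic free energy gives a barrier in free energy (harmonic, 1 atm) above the reactant at its lowest located minimum at ωB97M-V/def2-TZVP//B3LYP-D3(BJ)/def2-SVP in the gas phase that comes to 31.9 kcal/mol.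

The treatment of low modes after Grimme places the entropy of each vibration between that of a harmonic oscillator and that of a free rotor, closer to the rotor the softer the vibration, while zero-point energy and enthalpy stay harmonic. That treatment gives a barrier in free energy (low modes after Grimme, 1 atm) above the reactant at its lowest located minimum at ωB97M-V/def2-TZVP//B3LYP-D3(BJ)/def2-SVP in the gas phase that comes to 32.0 kcal/mol. With the other standard state, the two free energies read as a barrier in free energy (harmonic, 1 M) above the reactant at its lowest located minimum at ωB97M-V/def2-TZVP//B3LYP-D3(BJ)/def2-SVP in the gas phase that comes to 31.9 kcal/mol and a barrier in free energy (low modes after Grimme, 1 M) above the reactant at its lowest located minimum at ωB97M-V/def2-TZVP//B3LYP-D3(BJ)/def2-SVP in the gas phase that comes to 32.0 kcal/mol.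

One question remains: where does the count start? From the other zero, the step has a barrier in electronic energy above the minimum at the reactant end of the path at ωB97M-V/def2-TZVP//B3LYP-D3(BJ)/def2-SVP in the gas phase that comes to 33.0 kcal/mol.

Last comes where the step leads. The calculation closes the path with a 24.3 kcal/mol reaction energy in electronic energy between the minima at the two ends of the path at ωB97M-V/def2-TZVP//B3LYP-D3(BJ)/def2-SVP in the gas phase. The same path also carries a 30.9 kcal/mol reaction energy in electronic energy between the minima at the two ends of the path at B3LYP-D3(BJ)/def2-SVP in the gas phase. The two sides have a 24.3 kcal/mol reaction energy in electronic energy between the separate, relaxed molecules of the two sides at ωB97M-V/def2-TZVP//B3LYP-D3(BJ)/def2-SVP in the gas phase. The blind forecast of 24.0 kcal/mol for the reaction energy in electronic energy between the separate, relaxed molecules of the two sides at ωB97M-V/def2-TZVP//B3LYP-D3(BJ)/def2-SVP in the gas phase was 0.3 kcal/mol too low, which counts as a hit.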